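How far does a barrier differ when I take the same saddle point to another level of theory?

Take the step as drawn, before any number: `C/[N:7]=[C:1](\C1CC1)[N-:2][N+:6]#[C:4]C1CC1>>C[n:7]1[c:1](C2CC2)[n:2][n:6][c:4]1C1CC1`

On the left, N7 carries a methyl group and is double-bonded to C1, and C1 carries a cyclopropyl group. C1 is joined to N2, which bears the formal negative charge. N2 is joined to N6, which bears the formal positive charge, and N6 is triply bonded to C4, a carbon with a cyclopropyl group of its own. The open chain therefore runs N7, C1, N2, N6, C4, and its two ends are the atoms that meet. One bond is new: C4-N7 forms, so a ring of five atoms closes. That ring has the methyl group on N7 and a cyclopropyl group on each of C1 and C4, and the right-hand side carries no formal charges.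

The step drawn here, read from left to right, is a ring closure of an N-imidoyl nitrile imine to a 4H-1,2,4-triazole.

The saddle point and the minima on both sides were optimised at B3LYP-D3(BJ)/def2-SVP, and every other level here is a single point on those structures. Three things are open. How high is the saddle point above the reactant? What is the reaction energy? And how far do these numbers differ from level to level?

For what comes next, energies are given in electronic energy at B3LYP-D3(BJ)/def2-SVP in the gas phase and a barrier is counted from the reactant at its lowest located minimum, unless something else is named.

The closure of the ring meets a barrier of 4.0 kcal/mol at B3LYP-D3(BJ)/def2-SVP in the gas phase, in electronic energy, above the reactant at its lowest located minimum. A change of basis set alone brings a barrier of 3.6 kcal/mol at B3LYP-D3(BJ)/def2-TZVP//B3LYP-D3(BJ)/def2-SVP in the gas phase, in electronic energy, above the reactant at its lowest located minimum. The next level on the same structures gives a barrier of 4.0 kcal/mol at B3LYP/6-31G(d)//B3LYP-D3(BJ)/def2-SVP in the gas phase, in electronic energy, above the reactant at its lowest located minimum. A change of functional alone brings a barrier of 3.9 kcal/mol at PBE0-D3(BJ)/def2-SVP//B3LYP-D3(BJ)/def2-SVP in the gas phase, in electronic energy, above the reactant at its lowest located minimum. The last level in the series gives a barrier of 3.8 kcal/mol at M06-2X/6-311+G(d,p)//B3LYP-D3(BJ)/def2-SVP in the gas phase, in electronic energy, above the reactant at its lowest located minimum.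

Now the reaction energies, in the same sequence of levels. The step as a whole has a reaction energy of -56.2 kcal/mol at B3LYP-D3(BJ)/def2-SVP in the gas phase, in electronic energy, between the reactant and the product, each at its lowest located minimum. The change of basis set brings a reaction energy of -54.7 kcal/mol at B3LYP-D3(BJ)/def2-TZVP//B3LYP-D3(BJ)/def2-SVP in the gas phase, in electronic energy, between the reactant and the product, each at its lowest located minimum. The next level gives a reaction energy of -56.1 kcal/mol at B3LYP/6-31G(d)//B3LYP-D3(BJ)/def2-SVP in the gas phase, in electronic energy, between the reactant and the product, each at its lowest located minimum. The change of functional brings a reaction energy of -62.2 kcal/mol at PBE0-D3(BJ)/def2-SVP//B3LYP-D3(BJ)/def2-SVP in the gas phase, in electronic energy, between the reactant and the product, each at its lowest located minimum. The last level gives a reaction energy of -61.6 kcal/mol at M06-2X/6-311+G(d,p)//B3LYP-D3(BJ)/def2-SVP in the gas phase, in electronic energy, between the reactant and the product, each at its lowest located minimum.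

That leaves your question: how far apart do the barriers stand, each set beside the level that produced the geometry?

Set against B3LYP-D3(BJ)/def2-SVP, B3LYP-D3(BJ)/def2-TZVP//B3LYP-D3(BJ)/def2-SVP moves the barrier, counted from the reactant at its lowest located minimum, by 0.4 kcal/mol: the two values count as about the same; both barriers are in electronic energy in the gas phase.

In the same way, set against B3LYP-D3(BJ)/def2-SVP, B3LYP/6-31G(d)//B3LYP-D3(BJ)/def2-SVP moves the barrier, counted from the reactant at its lowest located minimum, by 0.0 kcal/mol: the two values count as about the same; both barriers are in electronic energy in the gas phase.

For the change of functional, set against B3LYP-D3(BJ)/def2-SVP, PBE0-D3(BJ)/def2-SVP//B3LYP-D3(BJ)/def2-SVP moves the barrier, counted from the reactant at its lowest located minimum, by 0.1 kcal/mol: the two values count as about the same; both barriers are in electronic energy in the gas phase.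

Finally, set against B3LYP-D3(BJ)/def2-SVP, M06-2X/6-311+G(d,p)//B3LYP-D3(BJ)/def2-SVP moves the barrier, counted from the reactant at its lowest located minimum, by 0.2 kcal/mol: the two values count as about the same; both barriers are in electronic energy in the gas phase.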